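Seeing `COc1cc([C@@H](O)[C@@H]2C[N@H+:11]([C@@:1](Oc3ccccc3)(OC(C)(C)C)[O-:7])CCc3cc(O)c(O)cc32)cc(OC)c1OC.c1ccc[nH:3][c:4]1=[O:5]>>[C@:1]([N:11]1CCc2cc(O)c(cc2[C@H]([C@@H](c2cc(c(OC)c(OC)c2)OC)O)C1)O)(OC(C)(C)C)(Oc1ccccc1)[OH:7].c1[n:3][c:4](ccc1)[OH:5]`, the forecaster reasoned that the pyridone would work on both ends of the adduct around C1. In kind, the step is a proton relay by way of 2-pyridone which converts a zwitterionic tetrahedral adduct into the neutral one. Two bonds form, O7-H3 and H11-O5, and two break, N11-H11 and N3-H3.

What has to be known here? Three things: the height of the barrier, and the lengths of N11-H11 and H11-O5 in the transition structure.

The forecaster reasoned that O7 would be strongly basic and that N11 would be unusually acidic next to a carbon bearing three oxygens. It expected H3 to move almost without cost, because the transfer to the oxide should be so favourable. The forecaster argued that O5 would then be strongly basic, and that it would pull H11 off N11. The highest point should come with H11 in flight, somewhat nearer N11 than O5. The forecaster concluded that N11-H11 would be only moderately stretched, since O5 would be so basic at that moment; it expected H11-O5 to be longer.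

And the barrier? The forecaster argued that a preorganised ring of the two partners and charge neutralisation in both transfers would keep the barrier down. It thought that mainly light atoms would move. Some cost should remain from tightening the ring and adjusting the groups around C1.

What does the calculation say? Gas-phase free energy (low modes treated after Grimme, 1 atm and 298 K) is meant, measured from the starting minimum, unless noted; in that minimum the molecules lie together as a single complex. The source of the geometries and energies is OrbMol v2 (a neural network potential).

How high is the climb? The computation finds a 3.9 kcal/mol barrier. The blind forecast of 3.0 kcal/mol for the barrier was 0.9 kcal/mol too low. The balance of the step comes out as a reaction energy of 1.9 kcal/mol between the path's two minima, where the products lie together as one complex. The barrier rests on a single starting conformer.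

Where do the hydrogens sit on the two sides? The reactant has N11-H11 of length 1.04 Å in the path's first minimum and N3-H3 at 1.05 Å at the path's reactant end. The product has O7-H3 measuring 1.00 Å at the path's end and H11-O5 at 1.00 Å at the product end of the path.

What must be known about H3 in the transition state? The optimised structure has O7-H3 measuring 1.05 Å at the transition state and N3-H3 at 1.53 Å at the saddle point. Wiberg bond orders were computed with GFN2-xTB. For H3, the same structure shows a bond order of 0.66 for O7-H3 at the saddle and a bond order of 0.19 for N3-H3. Around the carbons, the saddle point shows a bond order of 1.08 for C1-O7 and a bond order of 1.33 for O5-C4.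

That leaves H11. On the nitrogen side, the transition state has an N11-H11 separation of 1.18 Å at the saddle. The forecast of 1.18 Å for N11-H11 came out right to the printed digit. N3-H3 at the saddle point, 1.53 Å, is longer than N11-H11, 1.18 Å. The same bond carries a bond order of 0.57 for N11-H11 in the transition structure.

What remains to be known is the contact with O5. The structure has a bond order of 0.32 for H11-O5 and H11-O5 at 1.34 Å in the transition state. The guess of 1.40 Å for H11-O5 came out 0.06 Å too long. The potential approximates ωB97M-V/def2-TZVPD. A fit to DFT on similar steps lowered the energy of the saddle point by three tenths of a kcal/mol.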